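Let us take this step slowly, and you start from the drawing. The reactant is `[H]/N=[C:5]1\[N:9]=[CH:1][C:3]1=C`. What do you see? A ring of four atoms as drawn: C5, N9, C1 and C3. C5 carries an imine group outside the ring, with a hydrogen on its nitrogen. C3 carries a methylene group outside the ring, joined by a double bond. C1 bears one hydrogen and is doubly bonded to N9. Each of the two carbons C5 and C3 thus has a double bond that leaves the ring, and these two carbons are joined to each other.

Now look at the product, `C=[C:3]=[CH:1][N:9]=[C:5]=N`. It is an open chain. Which bond is gone? C5-C3 breaks, and that opens the ring. The rest is a shuffling of double bonds along the chain. C3-C1 rises to a double bond, so C3 now has a double bond on either side. C1-N9 drops to a single bond. C5-N9 rises to a double bond, so C5 too ends up with a double bond on either side. At the saddle point the reacting atoms form a ring of four atoms.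

Before any energy you need the convention: the level is B3LYP-D3(BJ)/def2-SVP in the gas phase and the energies are given in electronic energy, unless something else is named; a barrier is counted from the minimum at the reactant end of the path. The saddle point and the minima on both sides were optimised there, and the other levels are single points on those structures.

What is open, then? How high is the barrier of this ring opening? How does the number differ once the dispersion term is left out, and how at the third level?

The shifts come before the barriers. On the dispersion term, at B3LYP-D3(BJ)/def2-SVP, in electronic energy, the D3(BJ) dispersion term moves the barrier, counted from the minimum at the reactant end of the path, by 0.2 kcal/mol, which counts as about the same. And the change of level? Here, set against B3LYP-D3(BJ)/def2-SVP, ωB97M-V/def2-TZVP//B3LYP-D3(BJ)/def2-SVP raises the barrier, counted from the minimum at the reactant end of the path, by 3.3 kcal/mol, both in electronic energy in the gas phase.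

Now the barriers themselves, side by side: the barrier in electronic energy above the minimum at the reactant end of the path in the gas phase, always with the saddle point and the minima on both sides as optimised at B3LYP-D3(BJ)/def2-SVP, comes to 37.8 kcal/mol at B3LYP-D3(BJ)/def2-SVP, 38.0 kcal/mol at B3LYP/def2-SVP and 41.1 kcal/mol at ωB97M-V/def2-TZVP.

One question remains, the balance between ring and open chain. With the geometry's own level the calculation finds a -1.1 kcal/mol reaction energy in electronic energy between the minima at the two ends of the path at B3LYP-D3(BJ)/def2-SVP in the gas phase. With the dispersion term left out you get a -1.7 kcal/mol reaction energy in electronic energy between the minima at the two ends of the path at B3LYP/def2-SVP//B3LYP-D3(BJ)/def2-SVP in the gas phase. The third level yields a 3.8 kcal/mol reaction energy in electronic energy between the minima at the two ends of the path at ωB97M-V/def2-TZVP//B3LYP-D3(BJ)/def2-SVP in the gas phase.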